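Bonds to make in `CC[C:4]#[N+:7][O-:1].COC(=O)[C:6]#[C:3]C(F)(F)F>>CC[c:4]1[n:7][o:1][c:6](C(=O)OC)[c:3]1C(F)(F)F`: C4-C3 and O1-C6. The step drawn here, read from left to right, is a 1,3-dipolar cycloaddition of a nitrile oxide to an alkyne.

Now the left side, one molecule at a time. The first is propanenitrile oxide, a chain of three labelled atoms: C4 is triple-bonded to N7, and N7 is single-bonded to O1. N7 carries a formal positive charge, O1 a formal negative one. C4 bears an ethyl group through its methylene end, and that is its one substituent. The second molecule is an alkyne with C3 and C6 as its two triple-bonded carbons, each with a substituent and neither with a hydrogen. C6 bears a methyl ester group, joined through the carbonyl carbon. C3 bears a trifluoromethyl group.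

The right side is a single molecule, an isoxazole with no formal charges. Its ring has five atoms, with O1 and N7 as neighbours. The new bond C4-C3 joins the ethyl-bearing carbon of the nitrile oxide to the trifluoromethyl-bearing carbon of the alkyne. The new bond O1-C6 joins the oxygen to the ester-bearing carbon. Every ring carbon carries one substituent, and neither ring heteroatom carries any.

As for bonds that are gone, the drawing has none between labelled atoms: each link on the left is still a link on the right. C4-N7 and C3-C6 are drawn triple on the left and as ring bonds on the right.

Both levels are run on one set of geometries, from B3LYP-D3(BJ)/def2-SVP; all energies are electronic energies in the gas phase; a reaction energy is the difference between the separate, relaxed molecules of the two sides. This step's reaction energy is -87.0 kcal/mol at B3LYP-D3(BJ)/def2-SVP and -79.2 kcal/mol at B3LYP-D3(BJ)/def2-TZVP: a shift of +7.8 kcal/mol. For this class (231 counted steps), the shift has a median of +6.5 kcal/mol, eight of ten from +5.4 kcal/mol to +7.7 kcal/mol; this step is among those counted and lies over that span. As to a further step of the class, add 6.5 kcal/mol to the value at B3LYP-D3(BJ)/def2-SVP, and the result estimates its reaction energy at B3LYP-D3(BJ)/def2-TZVP; the margin is 1.2 kcal/mol, as far as that span reaches from the median; it is the shift's spread that the margin measures: how near either level comes to the true value is another matter. Applied to this step, the rule turns -87.0 kcal/mol into -80.5 kcal/mol (plus 6.5 kcal/mol); the value computed at B3LYP-D3(BJ)/def2-TZVP is -79.2 kcal/mol, a gap of 1.3 kcal/mol, outside the margin.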